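`O=[N+]([O-])c1ccc(-[n:9]2[n:1][n:2][c:4](-c3ccccc3)[n:6]2)cc1`

The bonds that have to break are C4-N2 and N9-N1, and the labelled reaction marks no bond as forming: `O=[N+]([O-])c1ccc(-[n:9]2[n:1][n:2][c:4](-c3ccccc3)[n:6]2)cc1>>O=[N+]([O-])c1ccc([N-:9][N+:6]#[C:4]c2ccccc2)cc1.[N:1]#[N:2]`. The step drawn here, read from left to right, is a loss of dinitrogen from a 2,5-disubstituted tetrazole to a nitrile imine. The reactant is built around a five-membered ring of four nitrogen atoms and one carbon atom, joined in the sequence N9, N1, N2, C4, N6, with N6 bonded back to N9. Two ring positions bear substituents. N9 carries a phenyl ring with a nitro group in the para position, and C4 carries an unsubstituted phenyl ring. N1, N2 and N6 bear no substituent. The adjacent pair N1 and N2 spans the path from N9 to C4 along one side of the ring, while N6 is the single atom between N9 and C4 along the other side. Breaking C4-N2 and N9-N1 therefore cuts the ring at two places and separates the N1 and N2 pair from the remaining three ring atoms. Those three, C4, N6 and N9, make up an open chain, with the phenyl ring at the C4 end and the nitrophenyl group at the N9 end. New in this chain are the triple bond C4-N6, a formal positive charge on N6 and a formal negative charge on N9. New in the second product is the triple bond N1-N2 of dinitrogen. The nitro group stands at the same ring position on both sides of the reaction and takes part in none of the drawn changes. Barriers from the reactant at its lowest located minimum, in electronic energy, in the gas phase, on geometries optimised at B3LYP-D3(BJ)/def2-SVP. At B3LYP/def2-SVP this step's barrier is 35.6 kcal/mol, at B3LYP-D3(BJ)/def2-SVP 35.7 kcal/mol: a move by +0.1 kcal/mol. Among the 171 steps of its class computed alike the median move is -0.1 kcal/mol; between -0.6 kcal/mol and +0.2 kcal/mol lie eight of ten: this step lies inside that span. A small median move, -0.1 kcal/mol: what counts on a next step of this class computed alike is the allowance, 0.5 kcal/mol around the barrier at B3LYP/def2-SVP with the median added: it held in eight of ten or more of these steps. For this step the sum is 35.5 kcal/mol and the barrier at B3LYP-D3(BJ)/def2-SVP 35.7 kcal/mol: 0.2 kcal/mol apart, within the allowance; taken as it is, the barrier at B3LYP/def2-SVP misses that at B3LYP-D3(BJ)/def2-SVP by 0.1 kcal/mol; this step is itself among the 171 steps counted.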